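`C/[C:4](N)=[N:2]\[C:1](N)=[CH:5]\C`

Look at the two open chains side by side and find the single change: the group on C1. In `C/[C:4](N)=[N:2]\[C:1](N)=[CH:5]\C` that carbon carries an amino group; in `C/[C:4](N)=[N:2]\[CH:1]=[CH:5]\C` it carries a hydrogen. Everything else is the same, atom for atom.

Where does C1 sit among the reacting atoms? Read the amino case as a whole, `C/[C:4](N)=[N:2]\[C:1](N)=[CH:5]\C>>C[C:4]1(N)[N:2]=[C:1](N)[CH:5]1C`. C4-C5 forms, and that closes a ring of four atoms: C4, N2, C1 and C5. C1 takes no part in the new bond. It is the direct neighbour of C5, one of the two atoms that become joined, and it is also bonded to N2. In the drawn structures C1-C5 drops to a single bond, C1-N2 rises to a double bond, and C4-N2 drops to a single bond. The varied group stands on an atom of the ring, right beside one end of the closing bond.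

What do you want to know now? How high is each barrier? What charge sits on the two carbons that meet? Where does each step end?

Start with the convention: energies are given in electronic energy at ωB97M-V/def2-TZVP//B3LYP-D3(BJ)/def2-SVP in the gas phase, unless something else is named, and a barrier is counted from the minimum at the reactant end of the path. For the climb, the calculation gives that from the hydrogen member to the amino member the barrier in electronic energy above the minimum at the reactant end of the path at ωB97M-V/def2-TZVP//B3LYP-D3(BJ)/def2-SVP in the gas phase goes down by 8.5 kcal/mol, from 39.1 kcal/mol to 30.6 kcal/mol.

Now go to the two transition states. You need one more convention here: the charges are IAO charges and the bond orders are of Wiberg's kind, in the IAO basis, at B3LYP-D3(BJ)/def2-SVP. How far along the path does each saddle point lie? According to the calculation, the transition state is central in both members.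

The amino group stands next to C5. That atom is the one to ask about at once. What charge does it carry? The calculation finds that the charge on C5 at the transition state of the hydrogen member, -0.25 e, is more positive than that at the transition state of the amino member, -0.31 e. Then cross the closing bond to its other end, C4, which bears its own amino group and a methyl group in both chains. There the calculation finds that the charge on C4 at the transition state of the hydrogen member, 0.28 e, and that at the transition state of the amino member, 0.30 e, are about the same.

Where does each step end? The products are `CC1C(N)=NC1(C)N` and `CC1C=NC1(C)N`, and by the calculation the reaction energy in electronic energy between the minima at the two ends of the path at ωB97M-V/def2-TZVP//B3LYP-D3(BJ)/def2-SVP in the gas phase for the amino member, 7.0 kcal/mol, is lower than that for the hydrogen member, 13.0 kcal/mol.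

You have the one change, the two barriers and the charges at both ends of the closing bond. Which charge goes with the barrier in this pair?

In this pair the lower barrier in electronic energy above the minimum at the reactant end of the path at ωB97M-V/def2-TZVP//B3LYP-D3(BJ)/def2-SVP in the gas phase goes with the more negative charge on C5 at the transition state.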